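Exam question: trace the step `O=[C:8]1[CH:3]=[CH:5][C@H:1]1Cc1ccccc1>>O=[C:8]=[CH:3]/[CH:5]=[CH:1]\Cc1ccccc1` along its path, and give the position of its transition state and the height of its barrier.

One bond breaks, C8-C1, and no new bond forms between atoms that were apart in the drawing. C8-C3 rises to a double bond. C5-C1 rises to a double bond. C3-C5 drops to a single bond. The reactant `O=[C:8]1[CH:3]=[CH:5][C@H:1]1Cc1ccccc1` is a ketone with a four-membered ring and a benzyl group on that ring. Its carbonyl carbon is C8, whose ring neighbours are C3 and C1; C1 carries the benzyl group, and C3 and C5 are the two ring carbons joined by the double bond. The product `O=[C:8]=[CH:3]/[CH:5]=[CH:1]\Cc1ccccc1` has lost the four-membered ring: C8 is doubly bonded to both its oxygen and C3, and C5 and C1 are joined by a double bond, with the benzyl group still on C1. The carbon-oxygen double bond stands in both structures. C1 is a stereocentre in the reactant and a doubly bonded carbon in the product.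

The step drawn here, read from left to right, is an electrocyclic ring opening of a cyclobutenone to a vinylketene.

The path runs in one stage. In what follows, unless something else is named, an energy here is an electronic energy at B3LYP-D3(BJ)/def2-SVP in the gas phase, and a barrier is counted from the minimum at the reactant end of the path. Likewise, bond orders are Wiberg bond orders in the IAO basis.

The bond to watch along the path is C8-C1, and at 5% of the stretch of the path in which the bonds change the electronic energy at B3LYP-D3(BJ)/def2-SVP in the gas phase is 8.5 kcal/mol above the minimum at the reactant end of the path, with C8-C1 at 1.69 Å (bond order 0.84). The two atoms C8 and C1 stay in view.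

Where is C8-C1 half changed? C8-C1 is half changed at 51% of the stretch of the path in which the bonds change. Back at the atoms C8 and C1, at 51% of the stretch of the path in which the bonds change the electronic energy at B3LYP-D3(BJ)/def2-SVP in the gas phase is 27.9 kcal/mol above the minimum at the reactant end of the path, with C8-C1 at 2.06 Å (bond order 0.49).

The point at 51% of that stretch is not the path's end: its energy stands 32.3 kcal/mol above the minimum at the product end of the path. The step has a reaction energy of -4.4 kcal/mol in electronic energy between the minima at the two ends of the path at B3LYP-D3(BJ)/def2-SVP in the gas phase.

Where does the transition state lie? The transition state comes at 57% of the stretch of the path in which the bonds change.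

How far has the bond change come at the transition state? Judged by how far the bond change has come at the transition state, 58% (under 40% early, over 60% late), the transition state is central; the per cent of the stretch says where it lies on the way, which is another measure.

How high is the barrier? The path has a 28.4 kcal/mol barrier in electronic energy above the minimum at the reactant end of the path at B3LYP-D3(BJ)/def2-SVP in the gas phase. Beside it stands a 31.6 kcal/mol barrier in electronic energy above the minimum at the reactant end of the path at ωB97M-V/def2-TZVP//B3LYP-D3(BJ)/def2-SVP in the gas phase.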